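The groups on the reacting atoms can be read off `COC(=O)c1ccc[c:2]([O:5]/[C:9](C)=[N:1]/C)c1>>COC(=O)c1ccc[c:2]([N:1](C)[C:9](C)=[O:5])c1`: C2 is a carbon of a benzene ring, C9 and N1 each bear a methyl group, and O5 stands between C2 and C9 with no group of its own. As drawn, from left to right, this step is a Chapman rearrangement.

The reactant is an aryl imidate. Its central carbon, C9, is joined to O5 by a single bond, to N1 by a double bond, and to its methyl group. N1 has two neighbours, C9 and its methyl group, and O5 has two, C9 and C2. None of the four reacting atoms bears a hydrogen. On the ring, both neighbours of C2 bear hydrogen. One of these neighbours lies between C2 and the ring carbon that carries the methyl ester group, which places that group meta to C2. The two remaining ring carbons bear hydrogen as well. The ester group has the same bonds on both sides of the drawn reaction, and no hydrogen changes its place.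

From left to right, the aryl group passes from oxygen to nitrogen. The C2-O5 bond breaks and the C2-N1 bond forms. Within the chain of three atoms, O5-C9 rises to a double bond and C9-N1 drops to a single bond. The product is a tertiary amide: N1 now bears the ring at C2, its methyl group and C9, and O5 is the carbonyl oxygen on C9.

The geometries come from B3LYP-D3(BJ)/def2-SVP; the barriers, electronic energies in the gas phase, count from the reactant at its lowest located minimum. -0.3 kcal/mol: by so much this step's barrier moves from B3LYP-D3(BJ)/def2-SVP, 40.0 kcal/mol, to B3LYP-D3(BJ)/def2-TZVP, 39.7 kcal/mol. Eight of ten of the 102 steps of its class computed alike show a move between -1.8 kcal/mol and +0.1 kcal/mol, with a median of -0.5 kcal/mol: this step lies inside that span. The class's median move, -0.5 kcal/mol, is small: what counts on a next step of this class computed alike is the allowance: the barrier at B3LYP-D3(BJ)/def2-SVP with the median added came within 1.3 kcal/mol of the barrier at B3LYP-D3(BJ)/def2-TZVP in eight of ten or more of these steps. For this step the sum is 39.5 kcal/mol and the barrier at B3LYP-D3(BJ)/def2-TZVP 39.7 kcal/mol: 0.2 kcal/mol apart, within the allowance.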